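`Clc1ccc([N:6]=[N+:5]=[N-:7])cc1.c1coc([C:9]#[CH:8])c1`

Two bonds have to be made on this board, N6-C9 and N7-C8, and as drawn none has to be broken: `Clc1ccc([N:6]=[N+:5]=[N-:7])cc1.c1coc([C:9]#[CH:8])c1>>Clc1ccc(-[n:6]2[n:5][n:7][cH:8][c:9]2-c2ccco2)cc1`. The step drawn here, read from left to right, is a 1,3-dipolar cycloaddition of an azide to an alkyne.

Let us read the left side slowly. The azide is a chain of three nitrogens, N6, N5 and N7, with N5 in the middle and N6 carrying the chlorophenyl ring, whose chlorine stands para to N6. The alkyne is the pair C9 and C8: C9 carries the furan ring through the ring carbon next to the oxygen, and C8 carries a hydrogen.

On the right side of the arrow stands a new five-membered ring, drawn with three nitrogens and two carbons. In that ring N6 is bonded to C9 and N7 to C8, and the chlorophenyl ring and the furan ring stand on those neighbours N6 and C9. The bonds N5-N7 and C9-C8 are present on both sides of the arrow, and both lie in the new ring. Those are the structures; what we want from the path is where its transition state lies and how the two new bonds share the work.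

We fix our terms on the corner of the board. By bond order is meant the Wiberg bond order in the IAO basis, by charge the IAO charge. Unless something else is named, an energy here is an electronic energy at B3LYP-D3(BJ)/def2-SVP in the gas phase and a barrier is counted from the complex of the two partners. As for the profile, the path has a single stage.

We now walk the path from the reactant end. Where does the transition state lie? The transition state lies at 27% of the stretch of the path in which the bonds change. How far have the two forming bonds come by then? The two forming bonds have made 22% of their change in bond order at the transition state, on average: by that measure (under 40% early, over 60% late) it is early; where it lies on the way, in per cent of the stretch, is another measure.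

Our eyes go to N7 and C8, and to N6 and C9, on the computed path: 26% of the way along the stretch of the path in which the bonds change, the electronic energy at B3LYP-D3(BJ)/def2-SVP in the gas phase lies 21.3 kcal/mol above the complex of the two partners; N6-C9 measures 2.35 Å (bond order 0.19), N7-C8 measures 2.06 Å (0.35). How high is the pass that the two partners cross? The calculation finds a barrier of 21.3 kcal/mol at B3LYP-D3(BJ)/def2-SVP in the gas phase, in electronic energy, above the complex of the two partners. Beside it stands a barrier of 25.4 kcal/mol at ωB97M-V/def2-TZVP//B3LYP-D3(BJ)/def2-SVP in the gas phase, in electronic energy, above the complex of the two partners.

Do N7-C8 and N6-C9 change together, or one after the other? Along the path N7-C8 changes before N6-C9. Where along the stretch does each reach its midpoint? N7-C8 has made half of its change by 43% of the stretch of the path in which the bonds change, and N6-C9 has made half of its change by 63% of that stretch.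

Then we read N6-C9 and N7-C8 again on the computed path: 97% of the way along the stretch of the path in which the bonds change, the electronic energy at B3LYP-D3(BJ)/def2-SVP in the gas phase lies 42.9 kcal/mol below the complex of the two partners; N6-C9 measures 1.51 Å (bond order 1.10), N7-C8 measures 1.37 Å (1.30). At 97% of that stretch the path is not yet at its end: the energy there lies 18.1 kcal/mol above the minimum at the product end of the path. The calculation gives a -61.0 kcal/mol reaction energy at B3LYP-D3(BJ)/def2-SVP in the gas phase, in electronic energy, between the minima at the two ends of the path.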